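`COC(=O)[C:5](/[CH:6]=[CH:3]/c1cccc([N+](=O)[O-])c1)=[N+:8]=[N-:7]`

Groups first, straight off the drawing: a methyl ester on the diazo carbon C5, a meta-nitrophenyl group on the alkene carbon C3, and one hydrogen each on C3 and C6. Reaction as drawn: `COC(=O)[C:5](/[CH:6]=[CH:3]/c1cccc([N+](=O)[O-])c1)=[N+:8]=[N-:7]>>COC(=O)[C:5]1=[CH:6][C@@H:3](c2cccc([N+](=O)[O-])c2)[N:7]=[N:8]1`. As drawn, from left to right, this step is a 1,5-electrocyclisation of a vinyldiazo compound to a 3H-pyrazole.

The reactant `COC(=O)[C:5](/[CH:6]=[CH:3]/c1cccc([N+](=O)[O-])c1)=[N+:8]=[N-:7]` is a diazo compound with a three-carbon backbone of C5, C6 and C3. C5 carries no hydrogen, and its three neighbours are the ester carbon, C6 and N8. N8 is the inner diazo nitrogen, with the formal plus charge. N7 is the terminal nitrogen, with the formal minus charge. C6 and C3 share the alkene double bond, and the drawing has C5 and the aryl group trans across it. The nitro group stands meta to the aryl carbon bonded to C3.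

The product `COC(=O)[C:5]1=[CH:6][C@@H:3](c2cccc([N+](=O)[O-])c2)[N:7]=[N:8]1` has a five-membered ring of three carbons and two nitrogens, in the order C5, C6, C3, N7, N8. Its two ring nitrogens carry no formal charge. C3-N7 forms, joining the terminal nitrogen to the aryl-bearing carbon. C3-C6 and C5-N8 drop to single bonds, and C5-C6 rises to a double bond. C3 is now the saturated carbon of the ring, with four different neighbours: its hydrogen, the aryl group, C6 and N7. The drawing gives it as a stereocentre.

The level is B3LYP-D3(BJ)/def2-SVP throughout, and the kind of energy is electronic; the geometries are those optimised in the gas phase, and a solvent model enters by single-point energies on them; every barrier is taken from the reactant at its lowest located minimum. In a conductor-like polarizable continuum model of acetonitrile this step's barrier is 27.4 kcal/mol; in the SMD (solvation model based on density) continuum model of acetonitrile it is 26.8 kcal/mol; the shift with the change of model is -0.6 kcal/mol. In the class as counted, 97 steps, the same change of model shifts the barrier by -0.6 kcal/mol in the median, and by -0.7 kcal/mol to -0.3 kcal/mol in eight of ten; this step, itself counted, lies within that span. Where a further step of this class comes in, the barrier in the conductor-like model of acetonitrile less 0.6 kcal/mol serves as the estimate of the one in the SMD model of acetonitrile; the margin on that is 0.3 kcal/mol, the farthest that the span runs from its median; the margin takes up the spread of the shift: how near a continuum model comes to a real solvent is another matter. For the step at hand, 27.4 kcal/mol less 0.6 kcal/mol gives 26.8 kcal/mol, the very value computed in the SMD model of acetonitrile, to the tenth; the barrier in the conductor-like model of acetonitrile, left as it is, lies 0.6 kcal/mol from the value computed in the SMD model of acetonitrile.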